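The forecaster thought first of the groups on the diazo carbon. The step under discussion is drawn as `C=C[C:2](C(=O)OC)=[N+:8]=[N-:7].c1coc(C[C:4]#[CH:5])n1>>C=C[C@@:2]1(C(=O)OC)[N:8]=[N:7][CH:5]=[C:4]1Cc1ncco1`. As drawn, from left to right, this step is a 1,3-dipolar cycloaddition of a diazo compound to an alkyne. Partner A is `C=C[C:2](=[N+:8]=[N-:7])C(=O)OC`, which bears C2, N7 and N8, and partner B is `[CH:5]#[C:4]Cc1ncco1`, which bears C4 and C5.

The structures can be read as follows. In partner A, C2 carries the ester group and a vinyl group and is doubly bonded to N8, and N8 is bonded in turn to the terminal nitrogen N7. In partner B, C5 is the terminal alkyne carbon and C4 is the internal one, joined through a methylene group to the oxazole ring. As drawn, C2-C4 forms and N7-C5 forms, so a five-membered ring closes. C2-N8 drops to a single bond, while C4-C5 and N8-N7 are drawn as double bonds in the product, and C2 ends up as a quaternary ring carbon.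

The forecaster reasoned that the ester group would withdraw electron density from the dipole. It reasoned that the ester and vinyl groups would delocalize the diazo system and leave the dipole less nucleophilic than a plain diazoalkane. Partner B was expected to behave as an ordinary terminal alkyne, and the oxazolylmethyl group was thought to be nearly neutral electronically. The forecaster argued that alkynes should react more slowly than alkenes because their pi system would be stiffer. The forecaster concluded that the barrier should lie somewhat above that of the simplest case of a diazo compound and an alkyne.

For the geometry, the forecaster judged C2 to be the nucleophilic end of the dipole and C4 to be the more electrophilic alkyne carbon. It expected C2-C4 to be the shorter of the two forming bonds at the transition state, and N7-C5 the longer. The forecaster inferred that both bonds should remain distant from their final lengths, and that the transition state would be central.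

Two questions now go to the calculation: how high the barrier stands, and what the transition state looks like. Unless something else is named, an energy here is an electronic energy at ωB97M-V/def2-TZVP on geometries from B3LYP-D3(BJ)/def2-SVP in the gas phase and a barrier is counted from the complex of the two partners. The path runs in one stage. The height of the saddle point enters with a barrier that comes to 13.1 kcal/mol above the separated molecules, in electronic energy at B3LYP-D3(BJ)/def2-SVP in the gas phase. For the step itself, the calculation arrives at a barrier that comes to 25.8 kcal/mol above the complex of the two partners, in electronic energy at ωB97M-V/def2-TZVP//B3LYP-D3(BJ)/def2-SVP in the gas phase. The blind forecast of 20.0 kcal/mol for the barrier in electronic energy above the complex of the two partners at ωB97M-V/def2-TZVP//B3LYP-D3(BJ)/def2-SVP in the gas phase proved 5.8 kcal/mol too low. At the end of the path stands a reaction energy of -37.1 kcal/mol between the minima at the two ends of the path, in electronic energy at ωB97M-V/def2-TZVP//B3LYP-D3(BJ)/def2-SVP in the gas phase.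

The cost of reaching the saddle point can be divided between the partners. The computed geometry demands an electronic distortion energy of partner A of 22.3 kcal/mol at B3LYP-D3(BJ)/def2-SVP in the gas phase. For the alkyne, the corresponding cost is an electronic distortion energy of partner B of 12.0 kcal/mol at B3LYP-D3(BJ)/def2-SVP in the gas phase. The electronic distortion energy of partner B at B3LYP-D3(BJ)/def2-SVP in the gas phase, 12.0 kcal/mol, is smaller than that of partner A, 22.3 kcal/mol. Against these costs stands an electronic interaction energy of -21.3 kcal/mol between the two distorted partners at the transition state at B3LYP-D3(BJ)/def2-SVP in the gas phase.

The frontier orbitals of the two molecules give a further view of the pair. Partner A has the HOMO of partner A at -6.1 eV at B3LYP-D3(BJ)/def2-SVP and the LUMO of partner A at -2.1 eV at B3LYP-D3(BJ)/def2-SVP. Partner B has the HOMO of partner B at -6.9 eV at B3LYP-D3(BJ)/def2-SVP and the LUMO of partner B at -0.2 eV at B3LYP-D3(BJ)/def2-SVP. The gap from the HOMO of partner A to the LUMO of partner B at B3LYP-D3(BJ)/def2-SVP, 5.9 eV, is larger than the gap from the HOMO of partner B to the LUMO of partner A at B3LYP-D3(BJ)/def2-SVP, 4.8 eV.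

The geometry of the saddle point comes next. At the transition state the reacting atoms form a ring of five atoms, and the carbonyl group of the ester is s-trans, its oxygen on the side of its bond to C2 away from the double bond C2-N8. The optimised structure has C2-C4 at 2.31 Å at the transition state. The forecast of 2.20 Å for C2-C4 proved 0.11 Å too short, which counts as a hit. The other forming bond appears as N7-C5 at 2.11 Å. The forecast of 2.50 Å for N7-C5 proved 0.39 Å too long. The forecast that C2-C4 would be the shorter of the two forming bonds does not hold. The product ring carries C2-C4 at 1.52 Å at the product end of the path and N7-C5 at 1.42 Å.

Lengths alone leave open how much bonding has developed, and here a second measure is needed. Bond orders are Wiberg bond orders in the IAO basis and charges are IAO charges, at B3LYP-D3(BJ)/def2-SVP. The forming bonds show a bond order of 0.27 for C2-C4 at the transition state and a bond order of 0.36 for N7-C5. The bonds of the two partners stand at a bond order of 1.19 for C2-N8, a bond order of 2.49 for C4-C5 and a bond order of 2.27 for N8-N7. Charge moves between the molecules as well: partner A has given up 0.03 e of charge at the transition state, and partner B has taken up 0.03 e of charge at the transition state. C2-C4 has made 28% of its change in bond order at the transition state, and N7-C5 has made 32% of its change in bond order. The two forming bonds have made 30% of their change in bond order on average. At the transition state, N7-C5 and C2-C4 are about equally far along. The blind forecast that the transition state would be central does not hold: this is an early transition state.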